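A: The forecaster could see the structures and the bonds that change, and it saw no number of the calculation. The reaction as drawn is `c1c(N[C@@H](C)CCCN)c2ncccc2[c:3](c1OC)[O-:7].[CH2:1]([Br:4])C=C>>C([C@@H](Nc1c2ncccc2[c:3](c(c1)OC)[O:7][CH2:1]C=C)C)CCN.[Br-:4]`.

B: What kind of step is that?

A: What happens here is a substitution of halide by an aryloxide.

B: Which atoms should I watch?

A: O7 is bonded to C3 of the fused ring system and bears the formal negative charge. C1 is the methylene carbon of the allyl bromide, bonded to Br4. Between the two sides, O7-C1 forms and C1-Br4 breaks.

B: What did the forecaster make of the oxygen?

A: The forecaster reasoned that the charge on O7 should spread into the fused rings. It expected a weaker nucleophile and a raised barrier.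

B: And the methoxy group next to it?

A: The forecaster judged that this group should block the oxygen only slightly.

B: The allyl group?

A: The forecaster thought the allyl group should lower the barrier because the vinyl π system should overlap with the partly empty orbital at C1.

B: And the flexible chain?

A: The forecaster argued that the chain's amine groups might stabilise the anion on the reactant side. It reasoned that losing some of this at the transition state should raise the barrier slightly. The forecaster concluded with one value for the barrier.

B: What did it make of the bond lengths?

A: The forecaster reasoned that the step should release energy because a strong carbon-oxygen bond would form and bromide would leave as a stable anion. It pictured the transition state as somewhat early to balanced. The forecaster guessed one length for each changing bond.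

B: Now the calculation. How high is the barrier?

A: The source of energies and geometries is OrbMol v2, which is a neural network potential. Barriers start from the complex of both partners, as gas-phase electronic energy, except where stated. The step comes out with a barrier of 10.7 kcal/mol. The blind guess of 13.0 kcal/mol for the barrier was 2.3 kcal/mol too high. One initial conformer lies behind the barrier.

B: What about the bonds themselves?

A: The charges and the Wiberg bond orders come from GFN2-xTB. The saddle point carries a bond order of 0.25 for O7-C1 in the transition state, a bond order of 0.46 for C1-Br4 and a bond order of 1.35 for C3-O7.

B: How long is C1-Br4?

A: The optimised structures give C1-Br4 of length 1.98 Å at the path's reactant end and C1-Br4 at 2.45 Å at the saddle. The guess of 2.35 Å for C1-Br4 came out 0.10 Å too short.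

B: And O7-C1?

A: That bond shows O7-C1 measuring 1.45 Å at the product end and O7-C1 at 2.12 Å in the transition state. The guess of 2.05 Å for O7-C1 lay 0.07 Å too short. The potential aims to copy ωB97M-V/def2-TZVPD.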